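Both sides of the step keep the same organic frame: the tetrahydroquinoline core with its methyl groups and its stereocentre, and the indolyl group on the aryl ring, whose ring nitrogen still carries its hydrogen. The step is `[Pd:5]([CH2:1][CH2:4]c1c(-c2cccc3cc[nH]c32)cc(C)c2NC(C)(C)C[C@@H](c21)C)(<-[P:2](c1ccccc1)(c1ccccc1)c1ccccc1)[Br:3]>>[PdH:5]<-1(<-[CH2:1]=[CH:4]1c1c2[C@@H](C)CC(C)(Nc2c(C)cc1-c1cccc2cc[nH]c12)C)(<-[P:2](c1ccccc1)(c1ccccc1)c1ccccc1)[Br:3]`. The origin of the coordinates and energies is OrbMol v2, which is a neural network potential. Arrows in the drawing mark ligand atoms that lend electrons to the metal, and arrows from neighbouring carbons stand for one side-on hold. At the start Pd5 carries triphenylphosphine and bromide. C1 is the methylene carbon on the metal, and C4 is the benzylic carbon that links it to the aryl ring. It is not drawn, but at the start H4 and C4 are already held by Pd5, an agostic contact. What happens here is the loss of a beta hydrogen from a palladium alkyl to the metal. As drawn, Pd5-H4 forms, and C4-H4 breaks; C4 joins Pd5 as part of the bound alkene. On Pd5, C1 lies opposite P2 at the start and the former H4 opposite Br3 at the end, and no rearranged form was calculated.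

A forecaster was given the structures, the kind of step and a remark on the starting form, and no number. It reasoned that the start was already agostic, with H4 on the metal opposite Br3, so that no ligand had to leave and H4 had only to slide from C4 onto Pd5 while C1-C4 gained double-bond character, which pointed to a small barrier. It took the bromide as an undemanding partner opposite the forming hydride, and the phosphine as comfortable first opposite the alkyl carbon and then opposite the incoming alkene. It judged that the benzylic C4 held a somewhat weakened hydrogen and tolerated positive charge, which lowered the barrier further, while the crowded ortho positions forced the aryl ring to twist out of conjugation and hindered the approach of C4 to Pd5, adding a modest cost. Since the neutral complex had only a moderately strong agostic bond, and trading a carbon-hydrogen bond and a metal-alkyl bond for a hydride and a pi bond ran slightly uphill, it placed the product slightly above the start. It pictured a late saddle, near the product in geometry, with Pd5-H4 almost a full hydride bond and C4-H4 well stretched.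

OrbMol v2 aims to copy ωB97M-V/def2-TZVPD; a small network taught at that level on like steps corrected the electronic energies. The path runs from the reactant form over the transition state to the product form. Barriers count from the first minimum, in gas-phase electronic energy, where nothing else is named. The step climbs over a 2.0 kcal/mol barrier in electronic energy. A single initial conformer underlies the barrier. The forecast of 5.5 kcal/mol for the barrier in electronic energy lay 3.5 kcal/mol too high. The end lies 1.0 kcal/mol below the start in electronic energy. The forecast of 3.0 kcal/mol for end minus start in electronic energy lay 4.0 kcal/mol too high. The thermal treatment gives 1.1 kcal/mol as the free energy of activation at 298 K and one atmosphere (Grimme's treatment of low modes). The correction enters the electronic energy only, and the thermal terms are the potential's own. In free energy at 298 K, the end minus the start is -1.2 kcal/mol. Zero-point energy is left out of the electronic energies, while a hydrogen moves in this step. One barrier of the step, forward or back, is near the error of the method.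

Where does the transition state sit on the path? In the reactant form C4-H4 is 1.20 Å, at the saddle point 1.64 Å. On C4-H4 at the transition state the forecaster offered 1.48 Å, which is 0.16 Å too short. Pd5-H4 is 1.55 Å in the transition state and 1.53 Å in the product form. The guess for Pd5-H4 in the transition state, 1.62 Å, proved 0.07 Å too long. The other contacts follow along. In the reactant form Pd5-C4 is 2.31 Å, at the saddle point 2.27 Å. Pd5-C1 goes from 2.01 Å through 2.15 Å in the transition structure to 2.33 Å. At the saddle point C1-C4 is 1.40 Å; it is 1.48 Å in the reactant form and 1.36 Å in the product form. In the reactant form Pd5-P2 is 2.36 Å, at the transition state 2.29 Å, in the product form 2.24 Å. At the transition state Pd5-Br3 reads 2.50 Å; it is 2.44 Å in the reactant form and 2.53 Å in the product form. All these figures belong to the step drawn above. Just this one step of the cycle was computed.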